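`O=[N+]([O-])c1cccc(/[CH:7]=[CH:3]/[CH2:8][O:5][C:2](C(Cl)(Cl)Cl)=[NH:1])c1`

In the reaction as drawn, a trichloromethyl group sits on C2 and a meta-nitrophenyl group on C7: `O=[N+]([O-])c1cccc(/[CH:7]=[CH:3]/[CH2:8][O:5][C:2](C(Cl)(Cl)Cl)=[NH:1])c1>>O=[N+]([O-])c1cccc([C@@H:7]([NH:1][C:2](C(Cl)(Cl)Cl)=[O:5])[CH:3]=[CH2:8])c1`. As drawn, from left to right, this step is a [3,3]-sigmatropic rearrangement of an allylic imidate to an amide (the Overman type). In the reactant, C2 stands at the centre of the imidate unit: it is joined by a double bond to N1, which bears one hydrogen, and by a single bond to O5. O5 is bonded to C8, a methylene carbon, and C8 is bonded to C3. C3 and C7 share a trans double bond and each bears one hydrogen. C7 is also the carbon that holds the aromatic ring. The nitro group on that ring, drawn with a positive nitrogen and a negative oxygen, lies outside the atoms that react, as does the trichloromethyl group. The six atoms N1, C2, O5, C8, C3 and C7 make up an open chain with N1 and C7 at its ends, and these two ends are unbonded in the reactant. At the saddle point, the six reacting atoms form a ring with the shape of a chair. One bond forms and one breaks: N1-C7 forms and O5-C8 breaks. Within the chain, C2-O5 rises to a double bond and N1-C2 drops to a single bond, while C8-C3 rises to a double bond and C3-C7 drops to a single bond. No hydrogen changes its atom in the step. New in the product are a trichloroacetamide unit, whose nitrogen N1 is attached to C7, and a terminal vinyl group on C7. C7 now bears four different groups and is drawn with one defined configuration. Counted from the reactant at its lowest located minimum: electronic energies, gas phase, geometries from B3LYP-D3(BJ)/def2-SVP throughout. This step's barrier reads 30.6 kcal/mol at B3LYP-D3(BJ)/def2-SVP and 28.8 kcal/mol at B3LYP-D3(BJ)/def2-TZVP, a move by -1.8 kcal/mol. Eight of ten of the 122 steps of its class computed alike show a move between -2.5 kcal/mol and -0.2 kcal/mol, with a median of -1.3 kcal/mol: this step lies inside that span. Add the class's median to a barrier at B3LYP-D3(BJ)/def2-SVP: in eight of ten or more of these steps the sum lay within 1.2 kcal/mol of the barrier at B3LYP-D3(BJ)/def2-TZVP; on a next step of the class allow for as much. On this step itself 30.6 kcal/mol with the median added gives 29.3 kcal/mol, 0.5 kcal/mol from the 28.8 kcal/mol at B3LYP-D3(BJ)/def2-TZVP: within that allowance; without the median added the miss is 1.8 kcal/mol; this step is one of the 122 steps counted. With the geometries unchanged, a better level, ωB97M-V/def2-TZVP, gives this step a barrier of 35.9 kcal/mol.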